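What sits at the reacting atoms can be read straight off the drawing. In the nitrile imine `c1ccc([N-:7][N+:2]#[CH:5])cc1` a phenyl ring is bonded to N7, which carries the formal minus charge; its neighbour N2 carries the formal plus charge and is triple-bonded to C5, which also bears a hydrogen. In the alkyne `c1cc(C[C:1]#[CH:8])co1` C1 bears a methylene that leads to position three of a furan ring, and the other alkyne carbon, C8, bears a hydrogen. The reaction as drawn is `c1ccc([N-:7][N+:2]#[CH:5])cc1.c1cc(C[C:1]#[CH:8])co1>>c1ccc(-[n:7]2[n:2][cH:5][c:1](Cc3ccoc3)[cH:8]2)cc1`. As drawn, from left to right, this step is a 1,3-dipolar cycloaddition of a nitrile imine to an alkyne. Two bonds form. C5-C1 joins the hydrogen-bearing end of the nitrile imine to the alkyne carbon with the methylene, and N7-C8 joins the phenyl-bearing nitrogen to the alkyne carbon with the hydrogen. The product `c1ccc(-[n:7]2[cH:8][c:1](Cc3ccoc3)[cH:5][n:2]2)cc1` is a pyrazole whose ring runs N7, N2, C5, C1, C8 and back to N7. Drawn with alternating bonds, C5-N2, a triple bond in the reactant, stands as a double bond in the pyrazole, and C1-C8, a triple bond in the alkyne, stands as a double bond there too. The product is neutral and has no formal charge on N7 or N2. Its ring bears substituents at N7 and C1, with C1 between the hydrogen-bearing ring carbons C5 and C8, while N2 bears neither hydrogen nor substituent. No structure was relaxed in a solvent model: each such model acts on the gas-phase geometries as they are; all barriers rest on electronic energies from B3LYP-D3(BJ)/def2-SVP; barriers are heights above the separated molecules. In the gas phase this step's barrier is 5.0 kcal/mol; in a conductor-like polarizable continuum model of acetonitrile it is 7.1 kcal/mol; the shift with the change of medium is +2.1 kcal/mol. Across the 341 steps counted in this class, the median of the shifts is +2.1 kcal/mol, and +1.3 kcal/mol to +3.1 kcal/mol is the span of eight in ten; this step, itself counted, lies within that span. When a further step of the class is taken up, the estimate of the barrier in the conductor-like model of acetonitrile is the value in the gas phase plus 2.1 kcal/mol, the margin being 1.0 kcal/mol (so far does the span reach from its median); no error of a continuum model is in that margin, only the spread of the shift. For the step at hand, 5.0 kcal/mol plus 2.1 kcal/mol gives 7.1 kcal/mol, the very value computed in the conductor-like model of acetonitrile, to the tenth; the barrier in the gas phase, left as it is, lies 2.1 kcal/mol from the value computed in the conductor-like model of acetonitrile.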